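In `CC/[CH:6]=[CH:1]/COC/[CH:8]=[CH:2]/[CH:3]=[CH2:5]>>CC[C@H:6]1[CH2:5][CH:3]=[CH:2][C@@H:8]2COC[C@@H:1]21`, two bonds have to be made, C5-C6 and C8-C1. No bond is severed outright; the remaining change is a shift of bond order along the carbon chain. C6-C1 drops to a single bond. C2-C8 and C5-C3 each drop to a single bond as well, and C3-C2 rises to a double bond.

As drawn, from left to right, this step is an intramolecular Diels-Alder reaction.

The diene runs over C8, C2, C3 and C5, and the other double bond joins C6 and C1. A chain of methylene, oxygen and methylene links C1 to C8, and an ethyl group stays on C6. As drawn, the product holds a six-membered all-carbon ring fused to a five-membered ring that contains the oxygen. At the saddle point, the ring fusion is cis.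

How high does that saddle point lie? From which starting point is its height counted? How far does the number move when the structures stay put and the level of theory changes, and how far when a continuum solvent is added?

One convention comes in here: unless the sentence names something else, read every energy as electronic energy at ωB97M-V/def2-TZVP on geometries from B3LYP-D3(BJ)/def2-SVP in the gas phase and every barrier as measured from the reactant at its lowest located minimum. The calculation gives the step a barrier of 27.7 kcal/mol above the reactant at its lowest located minimum, in electronic energy at ωB97M-V/def2-TZVP//B3LYP-D3(BJ)/def2-SVP in the gas phase.

All the reacting double bonds belong to one molecule, so there are no separated partners to count from. A second starting point does exist: the minimum at the reactant end of the path. Counted from there, the same saddle point has a barrier of 24.3 kcal/mol above the minimum at the reactant end of the path, in electronic energy at ωB97M-V/def2-TZVP//B3LYP-D3(BJ)/def2-SVP in the gas phase.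

The level of theory comes next. Keeping the structures of the saddle point and of the minima on both sides as B3LYP-D3(BJ)/def2-SVP gave them, the barrier in electronic energy above the reactant at its lowest located minimum in the gas phase is 23.3 kcal/mol at B3LYP-D3(BJ)/def2-SVP, 25.4 kcal/mol at B3LYP-D3(BJ)/def2-TZVP, 24.4 kcal/mol at M06-2X/6-31G(d), 27.7 kcal/mol at ωB97X-D/6-311+G(d,p) and 27.7 kcal/mol at ωB97M-V/def2-TZVP. Three of these levels can also be read against the level that produced the geometries. For the first of them, with B3LYP-D3(BJ)/def2-SVP as the reference, B3LYP-D3(BJ)/def2-TZVP//B3LYP-D3(BJ)/def2-SVP gives a barrier, counted from the reactant at its lowest located minimum, that is 2.1 kcal/mol higher, in electronic energy in the gas phase. For the second, with B3LYP-D3(BJ)/def2-SVP as the reference, M06-2X/6-31G(d)//B3LYP-D3(BJ)/def2-SVP gives a barrier, counted from the reactant at its lowest located minimum, that is 1.1 kcal/mol higher, in electronic energy in the gas phase. For the third, with B3LYP-D3(BJ)/def2-SVP as the reference, ωB97X-D/6-311+G(d,p)//B3LYP-D3(BJ)/def2-SVP gives a barrier, counted from the reactant at its lowest located minimum, that is 4.4 kcal/mol higher, in electronic energy in the gas phase.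

Solvent enters last, through continuum models of two media. For acetonitrile, the barrier, counted from the reactant at its lowest located minimum, moves by 0.3 kcal/mol on the way from the gas phase into a conductor-like polarizable continuum model of acetonitrile, at B3LYP-D3(BJ)/def2-SVP, in electronic energy: the two values count as about the same, and the barrier, counted from the reactant at its lowest located minimum, moves by 0.6 kcal/mol on the way from the gas phase into the SMD (solvation model based on density) continuum model of acetonitrile, at B3LYP-D3(BJ)/def2-SVP, in electronic energy: the two values count as about the same. For toluene, the barrier, counted from the reactant at its lowest located minimum, moves by 0.2 kcal/mol on the way from the gas phase into a conductor-like polarizable continuum model of toluene, at B3LYP-D3(BJ)/def2-SVP, in electronic energy: the two values count as about the same, and the barrier, counted from the reactant at its lowest located minimum, moves by 0.6 kcal/mol on the way from the gas phase into the SMD (solvation model based on density) continuum model of toluene, at B3LYP-D3(BJ)/def2-SVP, in electronic energy: the two values count as about the same.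

Where the step leads is the remaining question. The step shows a reaction energy that comes to -37.1 kcal/mol between the minima at the two ends of the path, in electronic energy at B3LYP-D3(BJ)/def2-SVP in the gas phase. It also has a reaction energy that comes to -40.7 kcal/mol between the minima at the two ends of the path, in electronic energy at ωB97M-V/def2-TZVP//B3LYP-D3(BJ)/def2-SVP in the gas phase.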